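Start with the bonds, by their atom labels: which have to be made, and which have to change, in `COC(=O)[CH:6]=[N+:3]=[N-:2].CC[C:4](C)=[S:9]>>CC[C@:4]1(C)[N:2]=[N:3][C@@H:6](C(=O)OC)[S:9]1`? As drawn, from left to right, this step is a 1,3-dipolar cycloaddition of a diazo compound to a thiocarbonyl group.

Two bonds form, C6-S9 and N2-C4. Where do they start from? Take the diazo compound, `COC(=O)[CH:6]=[N+:3]=[N-:2]`, which is methyl diazoacetate. Its chain runs C6, N3, N2: C6 is double-bonded to N3, and N3 is double-bonded to the terminal N2. As drawn, N3 carries the positive formal charge and N2 the negative one. C6 holds one hydrogen and the methyl ester group, attached through the carbonyl carbon of the ester. The other molecule, `CC[C:4](C)=[S:9]`, carries the thiocarbonyl group. Its C4 holds a methyl group, an ethyl group and a double bond to S9, and S9 has no other neighbour.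

Which end goes to which atom? C6 bonds to S9, and N2 bonds to C4. C6-N3 drops to a single bond, and S9-C4 drops to a single bond. What of the two nitrogens? The drawings show a double bond between N2 and N3 on both sides of the arrow, and in the product neither nitrogen carries a formal charge.

And the product, `CC[C@:4]1(C)[N:2]=[N:3][C@@H:6](C(=O)OC)[S:9]1`? The two new bonds close a ring of five atoms: S9, C4, N2, N3 and C6. C4 now bears its methyl and ethyl groups, S9 and N2; C6 bears its hydrogen, the ester group, N3 and S9. Each of these two ring carbons is drawn as a stereocentre.

Electronic energies in the gas phase, barriers from the separated molecules; both levels on geometries from B3LYP-D3(BJ)/def2-SVP. This step's barrier reads 5.3 kcal/mol at B3LYP-D3(BJ)/def2-SVP and 10.0 kcal/mol at ωB97M-V/def2-TZVP, a move by +4.7 kcal/mol. Among the 34 steps of its class computed alike the median move is +4.2 kcal/mol; between +3.2 kcal/mol and +4.8 kcal/mol lie eight of ten: this step lies inside that span. For a next step of this class computed alike: add the class's median to the barrier at B3LYP-D3(BJ)/def2-SVP and allow for 1.0 kcal/mol: in eight of ten or more of these steps the sum lay that near the barrier at ωB97M-V/def2-TZVP. For this step too the sum came within the allowance: 9.5 kcal/mol, 0.5 kcal/mol from its barrier at ωB97M-V/def2-TZVP; without the median added the miss is 4.7 kcal/mol; this step is one of the 34 steps counted.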